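`C[C:6](c1ccc([N+](=O)[O-])cc1)=[O+:4][BH3-:3]`

Bonds to make and break in this one, H3-C6 and B3-H3 respectively, as drawn: `C[C:6](c1ccc([N+](=O)[O-])cc1)=[O+:4][BH3-:3]>>C[C@@H:6](c1ccc([N+](=O)[O-])cc1)[O:4][BH2:3]`. The step drawn here, read from left to right, is a hydride shift from boron to carbon in the Lewis adduct of a borane and a carbonyl compound. The left side, `[BH3-:3][O+:4]=[C:6](C)c1ccc([N+](=O)[O-])cc1`, is a ketone bound through its oxygen O4 to the boron B3 of a borane. C6 is the carbonyl carbon, drawn with three partners: a methyl group, a benzene ring with a nitro group para to C6, and O4 through a double bond. O4 carries a formal positive charge and B3 a formal negative one. B3 has three hydrogens, H3 among them, and C6 bears no hydrogen on this side. The right side, `[BH2:3][O:4][C@@H:6](C)c1ccc([N+](=O)[O-])cc1`, is an alkoxyborane. C6 there has four different partners: the methyl group, the nitrophenyl ring, O4 and the former H3, which is the one hydrogen on C6. It is drawn as a stereocentre with a defined configuration. O4 is neutral, with single bonds to C6 and to B3. B3 is neutral too, with two hydrogens and O4 as its three partners. H3-C6 is the new bond on the product side, and B3-H3 is gone. C6-O4 drops to a single bond. Both levels are run on one set of geometries, from B3LYP-D3(BJ)/def2-SVP; by reaction energy is meant the difference between the reactant and the product, each at its lowest located minimum; all energies are electronic energies in the gas phase. This step's reaction energy is -36.2 kcal/mol at M06-2X/def2-TZVP and -34.3 kcal/mol at ωB97M-V/def2-TZVP; that is a shift of +1.9 kcal/mol. Among the 253 steps counted for this class, the shift has its median at +2.2 kcal/mol; +1.8 kcal/mol to +2.6 kcal/mol holds eight of ten; this step, one of those counted, lies inside that span. With a further step of this class in hand, add 2.2 kcal/mol to its reaction energy at M06-2X/def2-TZVP to estimate the one at ωB97M-V/def2-TZVP, give or take 0.4 kcal/mol, as far as that span reaches from the median; such a margin covers the move from one level to the other and says nothing of the error left at the second. On this step: -36.2 kcal/mol plus 2.2 kcal/mol gives -34.0 kcal/mol, against -34.3 kcal/mol at ωB97M-V/def2-TZVP, a gap of 0.3 kcal/mol, inside the margin.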